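Which atoms and bonds change in this step, and what can I learn from its barrier?

Look at what sits on the reacting atoms in the reaction as drawn: `[CH:8]#[N+:5][CH2-:1].c1cncc(C[C:2]#[CH:7])c1>>c1cncc(C[C:2]2=[CH:7][CH2:1][N:5]=[CH:8]2)c1`.

As drawn, from left to right, this step is a 1,3-dipolar cycloaddition of a nitrile ylide to an alkyne.

The ylide is a chain of three heavy atoms. C8 is a terminal carbon with one hydrogen and a triple bond to N5, N5 bears the positive formal charge, and C1 is a methylene end with the negative formal charge. The alkyne has a terminal carbon, C7, with one hydrogen. Its inner carbon, C2, carries a methylene group that links it to a pyridine ring, at the ring position meta to the ring nitrogen.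

Two bonds form: C8-C2 and C1-C7. They close a five-membered ring, which runs C2, C7, C1, N5, C8. C2-C7 is drawn triple in the alkyne and double in the product. The triple bond at N5 is drawn as a double bond in the product, and the product carries no formal charges.

Barriers are heights above the separated molecules; the barriers told here are electronic energies, all at B3LYP-D3(BJ)/def2-SVP; the geometries are those optimised in the gas phase, and a solvent model enters by single-point energies on them.

This step's barrier is 5.6 kcal/mol in the gas phase and 8.2 kcal/mol in a conductor-like polarizable continuum model of acetonitrile, a shift of +2.6 kcal/mol with the change of medium.

Across the 305 steps counted in this class, the shift of the barrier has +1.8 kcal/mol as its median and +1.1 kcal/mol to +2.6 kcal/mol as the span of eight in ten; this step is one of the counted; it lies at the upper edge of that span.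

For a further step that belongs to this class, add 1.8 kcal/mol to its barrier in the gas phase to estimate the one in the conductor-like model of acetonitrile, plus or minus 0.8 kcal/mol, the span's greatest distance from the median; the margin is on the shift alone, not on how true the continuum model is.

This step's barrier by the rule is 5.6 kcal/mol plus 1.8 kcal/mol, which is 7.4 kcal/mol; the calculation in the conductor-like model of acetonitrile gives 8.2 kcal/mol; the two lie 0.8 kcal/mol apart, inside the margin; with nothing added the gap would be 2.6 kcal/mol.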